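Let us begin by reading what is on the board: `CC(=O)/[CH:5]=[N+:6](\C)[CH2-:1].C[Se][CH:3]=[CH2:8]>>C[Se][C@H:3]1[C@@H:5](C(C)=O)[N:6](C)[CH2:1][CH2:8]1`. On the left stand two partners. In one of them, C5 carries an acetyl group and a hydrogen, and it is joined by a double bond to N6. N6 carries a methyl group and a formal positive charge. Its other neighbour is C1, a methylene end with a formal negative charge and no further group on it. The other partner has a double bond between C3 and C8. C3 carries a selenium atom, which in turn carries a methyl group, while C8 is a bare methylene end.

Now the right-hand side. C5 is bonded to C3, and C1 is bonded to C8. Two bonds form, C5-C3 and C1-C8, and C3-C8 and C5-N6 each drop to a single bond. The molecule on the right is a five-membered ring with one nitrogen in it. The acetyl group and the selenium group therefore stand on neighbouring ring atoms, and N6 keeps its methyl group between C5 and C1. Neither N6 nor C1 carries a formal charge on this side of the arrow, and the drawing fixes the configuration at both C3 and C5.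

The step drawn here, read from left to right, is a 1,3-dipolar cycloaddition of an azomethine ylide to an alkene.

That much comes from the drawing alone, and several things stay open. How high is the saddle point between the two ends of the path? Where on the path does it lie? In how many stages do the bonds change? And how much energy separates the two ends?

We need one convention for everything that comes next: energies are given in electronic energy at B3LYP-D3(BJ)/def2-SVP in the gas phase, unless something else is named, and a barrier is counted from the complex of the two partners. The bond orders are of Wiberg's kind, in the IAO basis.

Let us take a point on the climb and read the two distances C5-C3 and C1-C8 there, with the energy beside them. In the calculation, at 26% of the stretch of the path in which the bonds change the electronic energy at B3LYP-D3(BJ)/def2-SVP in the gas phase is 7.3 kcal/mol above the complex of the two partners, with C5-C3 at 2.70 Å (bond order 0.14), C1-C8 at 2.36 Å (0.22).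

Now we turn to the saddle point itself. In the calculation, the transition state has the shape endo, with the acetyl carbonyl group s-cis to the reacting C5-N6 double bond. Its height in the calculation comes out as an 8.5 kcal/mol barrier in electronic energy above the complex of the two partners at B3LYP-D3(BJ)/def2-SVP in the gas phase. Right beside it the calculation places an 11.2 kcal/mol barrier in electronic energy above the complex of the two partners at ωB97M-V/def2-TZVP//B3LYP-D3(BJ)/def2-SVP in the gas phase.

Where does this saddle point stand on the path? The transition state comes at 37% of the stretch of the path in which the bonds change. Judged by how far the bond changes have come, the transition state is early.

And the stages? Along the path the bonds change in one stage.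

We can also mark on the board the place on the stretch at which each new bond is half changed. C5-C3 is half changed at 62% of the stretch of the path in which the bonds change, and C1-C8 is half changed at 43% of that stretch.

Let us now go to the other edge of the stretch and read the same two distances again, along with their bond orders and the energy. Along the computed path, at 99% of the stretch of the path in which the bonds change the electronic energy at B3LYP-D3(BJ)/def2-SVP in the gas phase is 26.9 kcal/mol below the complex of the two partners, with C5-C3 at 1.77 Å (bond order 0.85), C1-C8 at 1.57 Å (0.97). At 99% of that stretch the path is not yet at its end: the energy there lies 9.0 kcal/mol above the minimum at the product end of the path. The calculation gives a reaction energy in electronic energy between the minima at the two ends of the path at B3LYP-D3(BJ)/def2-SVP in the gas phase that comes to -35.9 kcal/mol. For steps of this kind the more reliable ωB97M-V/def2-TZVP puts the reaction energy about 9 kcal/mol lower than B3LYP-D3(BJ)/def2-SVP does, which would make it about -45 kcal/mol for this step.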